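`CN(C)C(=O)C(C)(C)[C@:4]1([Cl:9])[N:6]=[N:3]1`

A: The drawn reactant holds a three-membered ring. In it C4 bears Cl9 and a quaternary carbon, which in turn carries two methyl groups and the dimethylamide group. N3 and N6 complete the ring and share a double bond.

B: Which bonds have to go?

A: Here is the step as drawn: `CN(C)C(=O)C(C)(C)[C@:4]1([Cl:9])[N:6]=[N:3]1>>CN(C)C(=O)C(C)(C)[C:4][Cl:9].[N:6]#[N:3]`. C4-N6 and C4-N3 break. N6 and N3 leave as dinitrogen, and C4 stays bonded to Cl9.

B: Give it its name.

A: The step drawn here, read from left to right, is a loss of dinitrogen from a diazirine to a carbene.

B: How high is the saddle point on that path, and which of its numbers deserves the name barrier? Where does the count start?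

A: Take the convention first: the level is ωB97M-V/def2-TZVP//B3LYP-D3(BJ)/def2-SVP in the gas phase and the energies are given in electronic energy, unless something else is named; a barrier is counted from the reactant at its lowest located minimum. On that footing the step carries a 36.6 kcal/mol barrier above the reactant at its lowest located minimum, in electronic energy at ωB97M-V/def2-TZVP//B3LYP-D3(BJ)/def2-SVP in the gas phase.

B: What does the zero-point energy do to that figure?

A: With it included, the calculation has a 34.1 kcal/mol barrier above the reactant at its lowest located minimum, in electronic energy with zero-point energy at ωB97M-V/def2-TZVP//B3LYP-D3(BJ)/def2-SVP in the gas phase.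

B: And the enthalpy?

A: The enthalpy of activation is the enthalpy of the saddle point minus the enthalpy of the reactant. For this step the climb comes out as a 34.5 kcal/mol barrier above the reactant at its lowest located minimum, in enthalpy at ωB97M-V/def2-TZVP//B3LYP-D3(BJ)/def2-SVP in the gas phase.

B: Now free energy with harmonic modes.

A: Here we have a 33.5 kcal/mol barrier above the reactant at its lowest located minimum, in free energy (harmonic, 1 atm) at ωB97M-V/def2-TZVP//B3LYP-D3(BJ)/def2-SVP in the gas phase.

B: And with the low modes handled after Grimme?

A: That treatment yields a 33.7 kcal/mol barrier above the reactant at its lowest located minimum, in free energy (low modes after Grimme, 1 atm) at ωB97M-V/def2-TZVP//B3LYP-D3(BJ)/def2-SVP in the gas phase.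

B: Those two use one standard state. What about the other one?

A: The harmonic treatment gives a 33.5 kcal/mol barrier above the reactant at its lowest located minimum, in free energy (harmonic, 1 M) at ωB97M-V/def2-TZVP//B3LYP-D3(BJ)/def2-SVP in the gas phase. The Grimme treatment gives a 33.7 kcal/mol barrier above the reactant at its lowest located minimum, in free energy (low modes after Grimme, 1 M) at ωB97M-V/def2-TZVP//B3LYP-D3(BJ)/def2-SVP in the gas phase.

B: So far the zero is the reactant at its lowest located minimum. Is there another place to start the count?

A: The minimum at the reactant end of the path is one. Counted from it, the step has a 36.6 kcal/mol barrier above the minimum at the reactant end of the path, in electronic energy at ωB97M-V/def2-TZVP//B3LYP-D3(BJ)/def2-SVP in the gas phase.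

B: Where does the step lead?

A: The step ends with a reaction energy between the minima at the two ends of the path, in electronic energy at ωB97M-V/def2-TZVP//B3LYP-D3(BJ)/def2-SVP in the gas phase that comes to 5.1 kcal/mol. The path also has a reaction energy between the minima at the two ends of the path, in electronic energy at B3LYP-D3(BJ)/def2-SVP in the gas phase that comes to 9.4 kcal/mol.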